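The bonds to be made and changed between the labelled atoms stand in the reaction as drawn: `CC(=O)[CH:3]=[N+:4]=[N-:5].CS(=O)(=O)[C:6]#[N:8]>>CC(=O)[C@H:3]1[N:4]=[N:5][N:8]=[C:6]1S(C)(=O)=O`. The step drawn here, read from left to right, is a 1,3-dipolar cycloaddition of a diazo compound to a nitrile.

The diazo compound `CC(=O)[CH:3]=[N+:4]=[N-:5]` is a methyl ketone. C3 sits next to its carbonyl carbon, so C3 holds the acetyl group and one hydrogen, and it is double-bonded to N4. N4 is also double-bonded to the terminal N5; N4 bears a formal positive charge and N5 a formal negative one. The nitrile `CS(=O)(=O)[C:6]#[N:8]` has C6 triple-bonded to N8. C6 holds the methylsulfonyl group, attached through sulfur, and N8 is the terminal atom of this molecule.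

Two bonds form, both between the two molecules. C3-C6 joins the diazo carbon to the nitrile carbon, and N5-N8 joins the terminal nitrogen of the diazo unit to the nitrile nitrogen. Within the diazo unit, C3-N4 drops to a single bond. Within the nitrile, C6-N8 drops to a double bond. N4-N5 is drawn as a double bond on both sides of the arrow, and the two formal charges on these atoms are absent on the right. Every pair of atoms bonded on the left stays bonded on the right, so no bond breaks as drawn.

The new structure `CC(=O)[C@H:3]1[N:4]=[N:5][N:8]=[C:6]1S(C)(=O)=O` is a neutral five-membered ring of C3, N4, N5, N8 and C6. C3 now bears four different substituents and is drawn with one configuration, and C6 carries the methylsulfonyl group on the ring.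

Barriers from the separated molecules, in electronic energy, in the gas phase, on geometries optimised at B3LYP-D3(BJ)/def2-SVP. From B3LYP-D3(BJ)/def2-SVP to ωB97M-V/def2-TZVP this step's barrier goes from 4.2 kcal/mol to 12.0 kcal/mol: by +7.8 kcal/mol. That move has a median of +3.5 kcal/mol in its class (44 steps computed alike) and runs from +2.9 kcal/mol to +6.3 kcal/mol in eight of ten: this step lies over the upper end of that span. A next step of this class computed alike: its barrier at B3LYP-D3(BJ)/def2-SVP plus the class's median, give or take 2.8 kcal/mol, is what to expect at ωB97M-V/def2-TZVP: it held in eight of ten or more of these steps. On this step itself 4.2 kcal/mol with the median added gives 7.7 kcal/mol, 4.3 kcal/mol from the 12.0 kcal/mol at ωB97M-V/def2-TZVP: outside that allowance; taken as it is, the barrier at B3LYP-D3(BJ)/def2-SVP misses that at ωB97M-V/def2-TZVP by 7.8 kcal/mol; this step is itself among the 44 steps counted.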